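Read off the structures in `C/[CH:2]=[CH:8]/[CH:5]=[CH2:1].COC(=O)OC[CH:7]=[O:4]>>COC(=O)OC[C@H:7]1[C@H:2](C)[CH:8]=[CH:5][CH2:1][O:4]1`, the four diene carbons run C2, C8, C5, C1. C2 carries a methyl group and a hydrogen, while C1 is a methylene end. C8 and C5 each carry a hydrogen and sit between those two ends. On the other partner, C7 is an aldehyde carbon doubly bonded to O4. Next to C7 stands a methylene group, joined through oxygen to a methyl carbonate group. As drawn, from left to right, this step is a hetero-Diels-Alder reaction of a diene with a heterodienophile.

As drawn, two bonds form, C2-C7 and C1-O4. C2-C8, C5-C1 and C7-O4 each drop to a single bond, and C8-C5 rises to a double bond. The product holds a ring of six atoms: C7, C2, C8, C5, C1 and O4. In that ring the methyl group stands on C2, and the carbonate side chain stands on the neighbouring C7.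

At the saddle point the reacting atoms form a ring of six atoms, and the shape is exo. The saddle point and the minima on both sides were optimised at B3LYP-D3(BJ)/def2-SVP, and every other level named here is a single point on those geometries. How high is the barrier at the geometry's own level, and what does each of the other levels give? Here the level is B3LYP-D3(BJ)/def2-SVP in the gas phase, energies are told in electronic energy and a barrier is measured from the separated molecules, save where something else is named.

The geometry's own level gives a barrier of 19.0 kcal/mol at B3LYP-D3(BJ)/def2-SVP in the gas phase, in electronic energy, above the separated molecules. Two of the single-point levels share a functional and differ in basis set. The first of this pair yields a barrier of 21.2 kcal/mol at M06-2X/6-31G(d)//B3LYP-D3(BJ)/def2-SVP in the gas phase, in electronic energy, above the separated molecules. The second of the pair yields a barrier of 25.8 kcal/mol at M06-2X/def2-TZVP//B3LYP-D3(BJ)/def2-SVP in the gas phase, in electronic energy, above the separated molecules. A third single point, with another functional, comes to a barrier of 21.5 kcal/mol at PBE0-D3(BJ)/def2-TZVP//B3LYP-D3(BJ)/def2-SVP in the gas phase, in electronic energy, above the separated molecules. The last level in the series brings a barrier of 25.6 kcal/mol at ωB97X-D/6-311+G(d,p)//B3LYP-D3(BJ)/def2-SVP in the gas phase, in electronic energy, above the separated molecules.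

What does each level give for the whole step, from the two reactants to the ring? The geometry's own level returns a reaction energy of -27.1 kcal/mol at B3LYP-D3(BJ)/def2-SVP in the gas phase, in electronic energy, between the separate, relaxed molecules of the two sides. The first of the pair returns a reaction energy of -33.4 kcal/mol at M06-2X/6-31G(d)//B3LYP-D3(BJ)/def2-SVP in the gas phase, in electronic energy, between the separate, relaxed molecules of the two sides. The second of the pair returns a reaction energy of -27.2 kcal/mol at M06-2X/def2-TZVP//B3LYP-D3(BJ)/def2-SVP in the gas phase, in electronic energy, between the separate, relaxed molecules of the two sides. The third single point comes to a reaction energy of -29.1 kcal/mol at PBE0-D3(BJ)/def2-TZVP//B3LYP-D3(BJ)/def2-SVP in the gas phase, in electronic energy, between the separate, relaxed molecules of the two sides. The last level brings a reaction energy of -26.9 kcal/mol at ωB97X-D/6-311+G(d,p)//B3LYP-D3(BJ)/def2-SVP in the gas phase, in electronic energy, between the separate, relaxed molecules of the two sides.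

How far does each barrier stand from that of the geometry's own level? For the first of the pair, from B3LYP-D3(BJ)/def2-SVP to M06-2X/6-31G(d)//B3LYP-D3(BJ)/def2-SVP the barrier, counted from the separated molecules, rises by 2.2 kcal/mol; both barriers are in electronic energy in the gas phase. For the second of the pair, from B3LYP-D3(BJ)/def2-SVP to M06-2X/def2-TZVP//B3LYP-D3(BJ)/def2-SVP the barrier, counted from the separated molecules, rises by 6.8 kcal/mol; both barriers are in electronic energy in the gas phase. For the third single point, from B3LYP-D3(BJ)/def2-SVP to PBE0-D3(BJ)/def2-TZVP//B3LYP-D3(BJ)/def2-SVP the barrier, counted from the separated molecules, rises by 2.5 kcal/mol; both barriers are in electronic energy in the gas phase. For the last level, from B3LYP-D3(BJ)/def2-SVP to ωB97X-D/6-311+G(d,p)//B3LYP-D3(BJ)/def2-SVP the barrier, counted from the separated molecules, rises by 6.6 kcal/mol; both barriers are in electronic energy in the gas phase.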